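What happens to the atoms in this step, and how high is its barrier?

Start with the drawing, `O=CC1C[O:9][CH2:1]1>>[H][H].O=C[C@H]1C[O+:9]=[C-:1]1`: the reacting carbon C1 is a methylene carbon bonded to O9, to H1a and H1b, and to the ring carbon that carries the formyl group. The class of this step gathers steps that start from one molecule, drawn from two public data sets and recomputed at one level, in each of which, as here, a hydrogen-hydrogen bond forms, two carbon-hydrogen bonds break and a carbon-oxygen single bond becomes a double bond. The sorting looks at the changing bonds and at which of them share an atom, at nothing beyond in the molecule; the members hold up to 8 non-hydrogen atoms.

The reactant is an oxetane. Besides O9, C1 and the carbon with the formyl group, its four-membered ring holds one further methylene carbon, bonded to O9. O9 has only its two ring bonds, one of them to C1, and neither O9 nor C1 bears a formal charge in the reactant. The aldehyde carbon stands two bonds from C1. H1a and H1b sit on one carbon and share C1 as their neighbour. In this step C1-H1a breaks, C1-H1b breaks, and the new H1a-H1b bond forms. O9-C1 rises to a double bond. At the saddle point, H1a, H1b and C1 make up a ring of three atoms, and O9 lies outside it. The products are a hydrogen molecule and a four-membered ring in which C1 bears no hydrogen and a formal negative charge, while O9 bears a formal positive charge.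

One level throughout, B3LYP-D3(BJ)/def2-SVP, gas phase, geometries and harmonic frequencies included; in this class one molecule passes through the saddle point; each barrier is taken from the minimum at the reactant end of the path. No vibration is ever at rest; what all of them keep at absolute zero is the zero-point energy, and its change enters the barrier. With zero-point energy the barrier of this step reads 78.9 kcal/mol, in electronic energy 85.5 kcal/mol: they differ by the correction, -6.6 kcal/mol. 64 of this class's steps give a median correction of -6.6 kcal/mol; their middle four fifths span -7.0 kcal/mol to -6.3 kcal/mol; the step told here lies inside that range. On a further step of the class take 6.6 kcal/mol off the electronic barrier and keep a margin of 0.4 kcal/mol: that held in at least four of five counted steps. 85.5 kcal/mol less 6.6 kcal/mol leaves 78.9 kcal/mol; computed: 78.9 kcal/mol; the gap, 0.0 kcal/mol, lies inside the margin.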